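Consider the step `[cH:11]1[cH:1][n:7][n:10][cH:3][n:8]1.C=CC[CH:5]=[CH2:4]>>C=CC[C@@H:5]1[C@H:3]2[N:10]=[N:7][C@H:1]([CH:11]=[N:8]2)[CH2:4]1`. The ring `[cH:11]1[cH:1][n:7][n:10][cH:3][n:8]1` has six members, three of them nitrogens, and the two carbons that react have two ring atoms between them on either side. C3 sits between two ring nitrogens, N8 and N10. C1 has one nitrogen neighbour, N7, and one carbon neighbour, C11, and that carbon is bonded to N8. Each of the two reacting ring carbons carries a hydrogen and no other substituent. In `C=CC[CH:5]=[CH2:4]` the reacting double bond joins C4, a methylene end, to C5, and C5 carries an allyl chain whose own double bond stands on both sides of the step as drawn. Two bonds form, C1-C4 and C3-C5. The product is a bicyclic structure with three bridges between C1 and C3: N7 and N10 in one, C11 and N8 in another, C4 and C5 in the third. N7-N10 rises to a double bond, C11-N8 rises to a double bond, and C4-C5 drops to a single bond. As drawn, from left to right, this step is a Diels-Alder reaction of an azine with an alkene.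

The saddle point and the minima on both sides were optimised at B3LYP-D3(BJ)/def2-SVP, and every other level enters as a single point on those structures. How high is the barrier at each level, what reaction energy does each give, and how far does each barrier stand from that of the geometry's own level? Barriers are counted from the separated molecules; unless something else is named they are given in electronic energy, in the gas phase, at B3LYP-D3(BJ)/def2-SVP. For this step the calculation gives a barrier of 15.7 kcal/mol above the separated molecules, in electronic energy at B3LYP-D3(BJ)/def2-SVP in the gas phase. Beside it stands a reaction energy between the separate, relaxed molecules of the two sides, in electronic energy at B3LYP-D3(BJ)/def2-SVP in the gas phase that comes to -17.2 kcal/mol.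

The single points come one functional after another. The first of them yields a barrier of 24.1 kcal/mol above the separated molecules, in electronic energy at B3LYP/6-31G(d)//B3LYP-D3(BJ)/def2-SVP in the gas phase. Its companion is a reaction energy between the separate, relaxed molecules of the two sides, in electronic energy at B3LYP/6-31G(d)//B3LYP-D3(BJ)/def2-SVP in the gas phase that comes to -9.8 kcal/mol. Set against B3LYP-D3(BJ)/def2-SVP, B3LYP/6-31G(d)//B3LYP-D3(BJ)/def2-SVP raises the barrier, counted from the separated molecules, by 8.4 kcal/mol, both in electronic energy in the gas phase.

Two further levels share one functional and differ in basis set. The first of the pair yields a barrier of 15.3 kcal/mol above the separated molecules, in electronic energy at M06-2X/6-31G(d)//B3LYP-D3(BJ)/def2-SVP in the gas phase. With it comes a reaction energy between the separate, relaxed molecules of the two sides, in electronic energy at M06-2X/6-31G(d)//B3LYP-D3(BJ)/def2-SVP in the gas phase that comes to -23.8 kcal/mol. Set against B3LYP-D3(BJ)/def2-SVP, M06-2X/6-31G(d)//B3LYP-D3(BJ)/def2-SVP moves the barrier, counted from the separated molecules, by 0.4 kcal/mol, which counts as about the same, both in electronic energy in the gas phase. The second of the pair brings a barrier of 16.7 kcal/mol above the separated molecules, in electronic energy at M06-2X/6-311+G(d,p)//B3LYP-D3(BJ)/def2-SVP in the gas phase. Next to it stands a reaction energy between the separate, relaxed molecules of the two sides, in electronic energy at M06-2X/6-311+G(d,p)//B3LYP-D3(BJ)/def2-SVP in the gas phase that comes to -20.8 kcal/mol.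

Two levels remain, each with a functional of its own. One of them brings a barrier of 14.9 kcal/mol above the separated molecules, in electronic energy at PBE0-D3(BJ)/def2-TZVP//B3LYP-D3(BJ)/def2-SVP in the gas phase. Its companion is a reaction energy between the separate, relaxed molecules of the two sides, in electronic energy at PBE0-D3(BJ)/def2-TZVP//B3LYP-D3(BJ)/def2-SVP in the gas phase that comes to -22.7 kcal/mol. Set against B3LYP-D3(BJ)/def2-SVP, PBE0-D3(BJ)/def2-TZVP//B3LYP-D3(BJ)/def2-SVP moves the barrier, counted from the separated molecules, by 0.8 kcal/mol, which counts as about the same, both in electronic energy in the gas phase. The other yields a barrier of 18.4 kcal/mol above the separated molecules, in electronic energy at ωB97X-D/def2-SVP//B3LYP-D3(BJ)/def2-SVP in the gas phase. With it comes a reaction energy between the separate, relaxed molecules of the two sides, in electronic energy at ωB97X-D/def2-SVP//B3LYP-D3(BJ)/def2-SVP in the gas phase that comes to -22.9 kcal/mol. Set against B3LYP-D3(BJ)/def2-SVP, ωB97X-D/def2-SVP//B3LYP-D3(BJ)/def2-SVP raises the barrier, counted from the separated molecules, by 2.7 kcal/mol, both in electronic energy in the gas phase.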